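Which groups sit next to the metal? Look at the step, where a manganese hydride meets a ketone: `CO[C@H]1C[C:8](=[O:2])CC[C@@]1(O)C/C=C/c1ccccc1.[MnH:5]<-1<-2(<-[C-]#[O+])(<-[P:1](CC[NH:6]1CC[P:3]2(C)C)(C)C)<-[C-]#[O+]>>CO[C@H]1C[C@H:8]([O-:2])CC[C@@]1(O)C/C=C/c1ccccc1.[Mn+:5]<-1<-2(<-[C-]#[O+])(<-[P:3](C)(CC[NH:6]1CC[P:1]2(C)C)C)<-[C-]#[O+]`. The ligands on Mn5 at the start include two carbon monoxide ligands and an amine pincer with two dimethylphosphino arms. On Mn5 you also find H5, the hydrogen that moves, and on N6 you find H6. The ketone C8-O2 belongs to a carbon ring that also bears a methoxy group, a hydroxyl group and a cinnamyl group. What kind of step is this? The drawing shows a hydride transfer from manganese to a carbonyl carbon, which gives an ion pair. Which bonds change? As drawn, C8-H5 forms, and Mn5-H5 breaks. Both energies and geometries rest on OrbMol v2, which is a neural network potential. And how do the partners begin? At the start the two drawn molecules form one complex.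

The forecaster had the drawing, the kind of step, the method and a note on the starting form, and no number. The forecaster judged the metal electron rich, with the methyl-bearing phosphine arms and the amine giving more than the carbon monoxide ligands took away, and it reasoned that H5 was fairly hydridic. It expected little steric strain, as the methyl groups left the ketone open, and it judged C8 an unactivated ring carbonyl that drew only a slight boost from the methoxy group. It named H6 as the key helper, a proton that could hold O2 by a hydrogen bond as negative charge gathered there, and it ranked the distant hydroxyl group as secondary. It reasoned that separating charge in the gas phase was costly, and that the cation gained no new ligand for the bond it lost. It held that the cation and the alkoxide stayed together only through that hydrogen bond and electrostatic attraction. It therefore expected a moderately uphill step, with the final form only a little below the saddle point. It judged the saddle point somewhat late, with H5 well stretched from the metal and C8-H5 still clearly longer than a finished bond.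

What does the calculation give for the hydrogen in transit? At the top of the barrier C8-H5 is 1.61 Å, and at the top of the barrier Mn5-H5 reads 1.70 Å. Set those beside the forecast: the guess of 1.50 Å for C8-H5 at the saddle point ended up 0.11 Å too short, and the forecast of 1.79 Å for Mn5-H5 at the saddle point came out 0.09 Å too long. What about the path of H5 between its two partners? The angle Mn5-H5-C8 measures 153° at the top of the barrier. And the ketone oxygen? At the top of the barrier O2···H6 reads 1.81 Å, and N6-H6 stands at 1.03 Å at the top of the barrier. O2-C8 reads 1.25 Å at the top of the barrier. What of the groups on the metal? At the top of the barrier Mn5-N6 stands at 2.14 Å, and at the top of the barrier Mn5-P3 measures 2.25 Å. Mn5-P1 comes to 2.27 Å at the top of the barrier. Where does H5 finish? At the end H5 still bridges to Mn5, though the drawing shows no bond. And H6? H6 stays on N6, and at the end it holds O2 in an ion pair, and its own move was not followed. Bond lengths at the start and the end are left out, as too few were checked.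

Now turn to the energies. OrbMol v2 approximates ωB97M-V/def2-TZVPD; a small network trained at that level on similar steps corrected its electronic energies. All three points were treated with paired spins, as a singlet. Energies are gas-phase electronic energy, measured from the first minimum. The step takes a climb of 13.5 kcal/mol to the saddle point. The start is one located arrangement of the partners, in one conformer, which need not be the lowest. On the barrier the forecaster said 13.0 kcal/mol, which is 0.5 kcal/mol too low. The end lies 8.9 kcal/mol above the start, and you read off a barrier of 4.6 kcal/mol for the way back. On the end minus the start the forecaster said 6.0 kcal/mol, which is 2.9 kcal/mol too low. Keep one caution in mind: electronic energies hold no zero-point energy, while a hydrogen moves in this step.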